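In `F[c:2]1nc[cH:6][n:8][n:3]1`, fluorine sits on C2, and C2 is bonded to N3. C6 carries hydrogen and is bonded to N8, and N3 and N8 are bonded to each other. In `COc1ccc(C[C:4]#[CH:5])cc1`, the terminal carbon C5 carries hydrogen, and C4 carries a methylene group joined to a benzene ring with a methoxy group para to it. The whole change, labelled the same way, is `F[c:2]1nc[cH:6][n:8][n:3]1.COc1ccc(C[C:4]#[CH:5])cc1>>COc1ccc(C[c:4]2[c:2](F)nc[cH:6][cH:5]2)cc1.[N:8]#[N:3]`. C2-C4 and C6-C5 are the new bonds, C2-N3 and N8-C6 break, and N3 with N8 leaves as dinitrogen. In the product, fluorine stays on C2, next to the benzyl-bearing C4.

As drawn, from left to right, this step is a Diels-Alder reaction of a triazine or pyridazine with an alkyne in which dinitrogen leaves in the same kinetic step. From the saddle point the path followed at this level leads down to the aromatic ring and dinitrogen and passes the bicyclic adduct's geometry without stopping at a minimum.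

How high does the saddle point stand above the starting molecules, and how far does that number move with the kind of energy, the level and the medium? Here the level is ωB97M-V/def2-TZVP//B3LYP-D3(BJ)/def2-SVP in the gas phase, energies are told in electronic energy and a barrier is measured from the separated molecules, save where something else is named. In these terms the step has a barrier of 22.6 kcal/mol at ωB97M-V/def2-TZVP//B3LYP-D3(BJ)/def2-SVP in the gas phase, in electronic energy, above the separated molecules.

Zero-point energy is the vibrational energy that a molecule keeps even in its lowest quantum state. With that term included, the step has a barrier of 23.3 kcal/mol at ωB97M-V/def2-TZVP//B3LYP-D3(BJ)/def2-SVP in the gas phase, in electronic energy with zero-point energy, above the separated molecules. Enthalpy comes next, and the step has a barrier of 22.8 kcal/mol at ωB97M-V/def2-TZVP//B3LYP-D3(BJ)/def2-SVP in the gas phase, in enthalpy, above the separated molecules. Free energy is the next kind, and here the step has a barrier of 36.5 kcal/mol at ωB97M-V/def2-TZVP//B3LYP-D3(BJ)/def2-SVP in the gas phase, in free energy (harmonic, 1 atm), above the separated molecules. Replacing the harmonic treatment of the low modes, the calculation finds a barrier of 37.5 kcal/mol at ωB97M-V/def2-TZVP//B3LYP-D3(BJ)/def2-SVP in the gas phase, in free energy (low modes after Grimme, 1 atm), above the separated molecules. With the other standard state, the harmonic treatment gives a barrier of 34.6 kcal/mol at ωB97M-V/def2-TZVP//B3LYP-D3(BJ)/def2-SVP in the gas phase, in free energy (harmonic, 1 M), above the separated molecules. The low-mode treatment at that standard state comes to a barrier of 35.6 kcal/mol at ωB97M-V/def2-TZVP//B3LYP-D3(BJ)/def2-SVP in the gas phase, in free energy (low modes after Grimme, 1 M), above the separated molecules.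

A further question is how the barrier depends on the level, with the structures held fixed. One set of structures, the saddle point and the minima on both sides as optimised at B3LYP-D3(BJ)/def2-SVP, gives a barrier in electronic energy above the separated molecules in the gas phase of 18.2 kcal/mol at B3LYP-D3(BJ)/def2-SVP, 24.7 kcal/mol at B3LYP/6-31G(d), 20.5 kcal/mol at M06-2X/6-311+G(d,p) and 22.6 kcal/mol at ωB97M-V/def2-TZVP. Two of these levels can be set against the one that produced the geometries. Going from B3LYP-D3(BJ)/def2-SVP to B3LYP/6-31G(d)//B3LYP-D3(BJ)/def2-SVP, in electronic energy in the gas phase, raises the barrier, counted from the separated molecules, by 6.5 kcal/mol. Going from B3LYP-D3(BJ)/def2-SVP to M06-2X/6-311+G(d,p)//B3LYP-D3(BJ)/def2-SVP, in electronic energy in the gas phase, raises the barrier, counted from the separated molecules, by 2.3 kcal/mol.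

Two solvents enter last, each through two continuum models. At B3LYP-D3(BJ)/def2-SVP, in electronic energy, a conductor-like polarizable continuum model of acetonitrile in place of the gas phase raises the barrier, counted from the separated molecules, by 1.3 kcal/mol. At B3LYP-D3(BJ)/def2-SVP, in electronic energy, the SMD (solvation model based on density) continuum model of acetonitrile in place of the gas phase raises the barrier, counted from the separated molecules, by 2.3 kcal/mol. The second solvent is treated the same way. At B3LYP-D3(BJ)/def2-SVP, in electronic energy, a conductor-like polarizable continuum model of toluene in place of the gas phase moves the barrier, counted from the separated molecules, by 0.7 kcal/mol: the two values count as about the same. At B3LYP-D3(BJ)/def2-SVP, in electronic energy, the SMD (solvation model based on density) continuum model of toluene in place of the gas phase raises the barrier, counted from the separated molecules, by 2.1 kcal/mol.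

What remains is where the step leads. The step has a reaction energy of -100.7 kcal/mol at ωB97M-V/def2-TZVP//B3LYP-D3(BJ)/def2-SVP in the gas phase, in electronic energy, between the minima at the two ends of the path. The path shows a reaction energy of -98.6 kcal/mol at B3LYP-D3(BJ)/def2-SVP in the gas phase, in electronic energy, between the minima at the two ends of the path.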